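`[CH2:8]=[NH+:7][CH2-:6].CC(C)(C)[CH:5]=[CH2:2]>>CC(C)(C)[C@H:5]1[CH2:6][NH:7][CH2:8][CH2:2]1`

`[CH2:8]=[NH+:7][CH2-:6].CC(C)O[CH:5]=[CH2:2]>>CC(C)O[C@@H:5]1[CH2:6][NH:7][CH2:8][CH2:2]1`

One class holds both reactions shown: taken from left to right as drawn, either one is a 1,3-dipolar cycloaddition of an azomethine ylide to an alkene.

The azomethine ylide is common to both reactions: C8 carries a double bond to N7, N7 bears a positive formal charge, and C6 bears a negative one. On the left-hand side of the tert-butyl member and of the isopropoxy member, this ylide stands beside an alkene, with C5 doubly bonded to the terminal methylene carbon C2. The right-hand side of each member is one neutral five-membered ring of C5, C6, N7, C8 and C2. Two bonds are new there, C8-C2 and C6-C5. C8-N7 drops to a single bond, C2-C5 drops to a single bond, and both formal charges are gone. The one changed group sits directly on C5, an atom whose bonds change, on both sides: a tert-butyl group, attached through its central carbon, in the tert-butyl member, and an isopropoxy group, attached through oxygen, in the isopropoxy member.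

One definition serves both members: right-hand side less left-hand side, taken between the separate, relaxed molecules of the two sides; the same structures, those optimised at B3LYP-D3(BJ)/def2-SVP, are used at both levels; lower means more negative or less positive, and a lower member is named only where the two differ by more than 1.0 kcal/mol; what is compared throughout is the electronic reaction energy in the gas phase. At B3LYP/def2-SVP the tert-butyl member shows a reaction energy of -58.3 kcal/mol, the isopropoxy member one of -57.8 kcal/mol; with a difference of 0.5 kcal/mol no lower member is named. For the reaction energy at B3LYP-D3(BJ)/def2-SVP the calculation returns -65.5 kcal/mol for the tert-butyl member and -63.2 kcal/mol for the isopropoxy member; the difference comes to 2.3 kcal/mol, and the lower value belongs to the tert-butyl member. On paper, the isopropoxy member's reaction forwards and the tert-butyl member's backwards add up to an exchange, whose energy is the isopropoxy member's reaction energy less the tert-butyl member's. On going from B3LYP/def2-SVP to B3LYP-D3(BJ)/def2-SVP the reaction energy of the tert-butyl member shifts by -7.2 kcal/mol, the one of the isopropoxy member by -5.4 kcal/mol; with its sign, the difference is +0.5 kcal/mol before and +2.3 kcal/mol after the change, 1.8 kcal/mol apart. From 354 reactions of this class 381 pairs were formed and counted: by size, reaction energies shift by 7.8 kcal/mol in the median and differences change by 0.7 kcal/mol; eight in ten differences change by no more than 1.3 kcal/mol; ranking is possible at B3LYP/def2-SVP for 302 pairs: at B3LYP-D3(BJ)/def2-SVP the ranking comes out the same in 269, opposite in 2, too close to call in 31; the pairs counted for the class include this pair. For a pair of the class that was not counted, take the difference as it stands at B3LYP/def2-SVP and use that value at B3LYP-D3(BJ)/def2-SVP: eight pairs out of ten stay within 1.3 kcal/mol; of the 302 ranked pairs the ranking survives in 269; one reaction energy alone shifts by 7.8 kcal/mol in the median, at least double the 0.7 kcal/mol of a difference; the 1.3 kcal/mol reflects how the differences scatter, not how accurate either level is. Held against that rule, this pair's difference changes by 1.8 kcal/mol, outside the rule's 1.3 kcal/mol; at B3LYP/def2-SVP no lower member can be named, while at B3LYP-D3(BJ)/def2-SVP the tert-butyl member lies lower.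

How often such an estimate holds was counted on some computed cases of the class; for further cases it may hold less often.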